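We start at the far end of `O=[C:2](Nc1nc2ccc(C(F)(F)F)cc2s1)[CH:6]1[CH2:3][CH2:1][C:9]([CH3:4])([CH3:8])[CH2:5][CH2:7]1`, at the trifluoromethyl group on the benzene half of a benzothiazole. We walk across the fused thiazole ring to its carbon between sulfur and nitrogen, then through the amide nitrogen to the carbonyl carbon C2, which is bonded to C6 of a six-membered carbon ring. The ring runs C6-C7-C5-C9-C1-C3 and closes back on C6. C9, straight across the ring from C6, carries the methyl groups C4 and C8, and this ring is the part that moves. No bond forms or breaks: this is a cyclohexane ring passing out of its chair. The drawing leaves the ring's faces open, and we have to ask some questions. Which way do C4, C8 and C2 point at the start? What form does the ring reach at the end of the step? How far does its pucker travel? What does the climb cost? Both geometries and energies rest on OrbMol v2, which is a neural network potential. In the chair, C8 on C9 is equatorial, C4 on C9 is axial and C2 on C6 is axial. The path starts from this chair, which need not be the lower one. The ring starts as a chair and finishes as a twist-boat. The total pucker of the ring moves from 0.55 Å through 0.58 Å in the transition structure to 0.79 Å. Values are gas-phase electronic energy, counted from the starting form. The step begins with a climb of 9.9 kcal/mol to the saddle point. A single starting conformer lies behind the barrier. The second minimum sits 3.5 kcal/mol above the first. The potential approximates ωB97M-V in def2-TZVPD. The twist-boat faces a barrier of 6.4 kcal/mol for the way back. The step stops short of the other chair, which was not calculated.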